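`CC(C)/[CH:6]=[S+:7]/[O-:1].C[C:3]#[C:2]Br`

What changes in this reaction when the isopropyl group on C6 is replaced by a 4-(trifluoromethyl)phenyl group?

Begin with the bonds. Two new bonds have to be made, C6-C2 and O1-C3. C6-S7 drops to a single bond, and C2-C3 goes from a triple to a double bond. The partners are `CC(C)/[CH:6]=[S+:7]/[O-:1]`, or `[O-:1]/[S+:7]=[CH:6]/c1ccc(C(F)(F)F)cc1` in the other member, and `C[C:3]#[C:2]Br`. Count round the product and the ring runs O1, S7, C6, C2, C3, five atoms, with the bromine on C2 and the methyl group on C3. In the reactant as drawn, S7 carries a positive formal charge and O1 a negative one; in the product both are neutral.

Now the change. The varied group stands directly on C6, an atom that gains a bond. In the isopropyl member a saturated carbon is attached to C6. In the 4-(trifluoromethyl)phenyl member a benzene ring is attached there, and its trifluoromethyl group occupies the ring position opposite the attachment. The bromine, the methyl group, S7 and O1 stay as they were.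

That leaves three questions. Does the barrier move when the group on C6 changes? Does either new bond look different at the transition state? Does the end of the step shift?

Take the barrier. Energies are given in electronic energy at ωB97M-V/def2-TZVP//B3LYP-D3(BJ)/def2-SVP in the gas phase, unless something else is named, and a barrier is counted from the separated molecules. In the calculation, from the isopropyl member to the 4-(trifluoromethyl)phenyl member the barrier in electronic energy above the separated molecules at ωB97M-V/def2-TZVP//B3LYP-D3(BJ)/def2-SVP in the gas phase goes down by 2.2 kcal/mol, from 20.1 kcal/mol to 17.9 kcal/mol.

Now the transition states, one member beside the other. In each, the reacting atoms form a ring of five atoms. The group stands on C6. The bond to ask about next is C6-C2, and then O1-C3 at the opposite end of that ring. How long is each, how far has each come, and how evenly do they change? By bond order is meant the Wiberg bond order in the IAO basis, at B3LYP-D3(BJ)/def2-SVP. Set side by side, the two members are about the same in the C6-C2 distance, the O1-C3 distance, the mean share of their change in bond order that the two forming bonds have made and the synchronicity, all at the transition state. As for the place on the path, the transition state is early in both members.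

Then comes the end of the step, the closed ring. The reaction energy in electronic energy between the separate, relaxed molecules of the two sides at ωB97M-V/def2-TZVP//B3LYP-D3(BJ)/def2-SVP in the gas phase for the 4-(trifluoromethyl)phenyl member, -58.7 kcal/mol, is higher than that for the isopropyl member, -59.8 kcal/mol.

How far does the effect on the barrier hang on the method? Put the difference from before beside this one: the barrier in electronic energy above the separated molecules at B3LYP-D3(BJ)/def2-SVP in the gas phase for the 4-(trifluoromethyl)phenyl member, 8.4 kcal/mol, is lower than that for the isopropyl member, 9.5 kcal/mol.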